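Which groups sit on or next to the reacting atoms in `C[C:2](Cl)=[C:5]=O.COC(C)=[C:1]=[O:8]>>CO/C(C)=[C:1]1/[C@:2](C)(Cl)[C:5](=O)[O:8]1`?

The step drawn here, read from left to right, is a [2+2] cycloaddition of two ketenes to a 4-alkylidene beta-lactone (the diketene type).

In the ketene with the chlorine, `C[C:2](Cl)=[C:5]=O`, C2 carries a methyl group and a chlorine atom. C2 is joined by a double bond to C5, the ketene carbon that holds the oxygen, and that oxygen has no label. In the ketene with the methoxy group, `COC(C)=[C:1]=[O:8]`, C1 is the ketene carbon and holds O8 by a double bond. Its other double bond runs to an unlabelled carbon, which carries a methoxy group and a methyl group. The methoxy group and the methyl group therefore sit next to C1, and the chlorine atom and the other methyl group sit directly on C2.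

Which bonds change between the labelled atoms? Two bonds form. The new bond C2-C1 links the substituted end of the ketene with the chlorine to the ketene carbon of its partner. The new bond C5-O8 links the ketene carbon of the ketene with the chlorine to the oxygen of its partner. C2-C5 drops to a single bond. C1-O8 drops to a single bond. The drawn reaction shows no bond marked as broken.

What is new in the product, `CO/C(C)=[C:1]1\[O:8][C:5](=O)[C@@:2]1(C)Cl`? It holds a four-membered ring of three carbons and one oxygen, made up of C1, C2, C5 and O8. C2 now bears the methyl group, the chlorine atom, C1 and C5, and it is drawn with a defined configuration. C5 bears its carbonyl oxygen, C2 and O8. C1 bears C2 and O8, and outside the ring it has a double bond to the carbon with the methoxy group and the methyl group.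

Barriers from the separated molecules, in electronic energy, in the gas phase, on geometries optimised at B3LYP-D3(BJ)/def2-SVP.

At B3LYP-D3(BJ)/def2-SVP this step's barrier is 12.7 kcal/mol, at B3LYP-D3(BJ)/def2-TZVP 16.1 kcal/mol: a move by +3.4 kcal/mol.

Among the 266 steps of its class computed alike the median move is +2.5 kcal/mol; between +1.2 kcal/mol and +3.4 kcal/mol lie eight of ten: this step lies at the upper edge of that span.

A next step of this class computed alike: its barrier at B3LYP-D3(BJ)/def2-SVP plus the class's median, give or take 1.3 kcal/mol, is what to expect at B3LYP-D3(BJ)/def2-TZVP: it held in eight of ten or more of these steps.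

Held against this step: the sum, 15.2 kcal/mol, lies 0.9 kcal/mol from the barrier at B3LYP-D3(BJ)/def2-TZVP, 16.1 kcal/mol: inside the allowance.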